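`C=C/[CH:9]=[CH:5]\[CH:2]=[CH:8]/[CH2:1]c1ccc(Cl)cc1>>C=C[CH2:9]/[CH:5]=[CH:2]\[CH:8]=[CH:1]\c1ccc(Cl)cc1`

`C=C/[CH:9]=[CH:5]\[CH:2]=[CH:8]/[CH2:1]C(F)(F)F>>C=C[CH2:9]/[CH:5]=[CH:2]\[CH:8]=[CH:1]\C(F)(F)F`

One class holds both reactions shown: taken from left to right as drawn, either one is a [1,5]-sigmatropic hydrogen shift.

Both members share one labelled framework: the atoms C1, C8, C2, C5 and C9 stand in that sequence along an open chain of seven carbons, and the bonds that differ between the two sides are the same in each. On the left-hand side of each reaction, C1 is a methylene carbon bearing H1, and C9 is a doubly bonded carbon. On the right-hand side, C9 bears the former H1 and C1 is a doubly bonded carbon. H1-C9 forms and H1-C1 breaks. Along the chain, C1-C8 rises to a double bond and C2-C5 rises to a double bond, while C8-C2 drops to a single bond and C5-C9 drops to a single bond. The one group that is changed stands on C1: a 4-chlorophenyl ring in the 4-chlorophenyl member, attached through a ring carbon, and a trifluoromethyl group in the trifluoromethyl member, attached through its carbon. On both sides, the group sits directly on C1, an atom whose bonds change. On the left-hand side it shares that carbon with H1, and on the right-hand side it is attached to one end of the C1-C8 double bond. The atoms C8, C2 and C5 separate C1 from C9.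

The structures of reactants and products were optimised once, at B3LYP-D3(BJ)/def2-SVP, and both levels use them; what is compared throughout is the electronic reaction energy in the gas phase; a difference of 1.0 kcal/mol or less is too close to call; above that, the lower reaction energy is the more negative or less positive one; right-hand side less left-hand side, taken between the reactant and the product, each at its lowest located minimum: that is either member's reaction energy.

The 4-chlorophenyl member's reaction energy at B3LYP-D3(BJ)/def2-SVP amounts to 0.8 kcal/mol, the trifluoromethyl member's to 7.8 kcal/mol; the two differ by 7.0 kcal/mol, with the 4-chlorophenyl member the lower.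

Taken at ωB97M-V/def2-TZVP, the reaction energy is 0.6 kcal/mol in the 4-chlorophenyl member's case and 5.5 kcal/mol in the trifluoromethyl member's, so that the 4-chlorophenyl member lies 4.9 kcal/mol lower.

The trifluoromethyl member's reaction energy less the 4-chlorophenyl member's equals the energy of an exchange on paper, in which the trifluoromethyl member's reaction runs forwards and the 4-chlorophenyl member's backwards.

The 4-chlorophenyl member's reaction energy shifts by -0.2 kcal/mol between B3LYP-D3(BJ)/def2-SVP and ωB97M-V/def2-TZVP; the trifluoromethyl member's shifts by -2.3 kcal/mol; the difference between the two changes by 2.1 kcal/mol, from +7.0 kcal/mol to +4.9 kcal/mol.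

Within the class (146 counted pairs from 105 reactions), the median sizes are 1.9 kcal/mol for the shift of a reaction energy and 0.7 kcal/mol for the change of a difference; in eight pairs out of ten the change stays at 1.6 kcal/mol or less; of 81 pairs with a lower member at B3LYP-D3(BJ)/def2-SVP, that member is still the lower at ωB97M-V/def2-TZVP in 57, the other one in none, and the call is too close in 24; this pair is part of that count.

In the case of one more pair from this class, take the difference at ωB97M-V/def2-TZVP to be its value at B3LYP-D3(BJ)/def2-SVP: within 1.6 kcal/mol of that value eight times out of ten; the lower member stays the lower in 57 of 81 pairs that can be ranked; one reaction energy alone shifts by 1.9 kcal/mol in the median, at least double the 0.7 kcal/mol of a difference; the 1.6 kcal/mol reflects how the differences scatter, not how accurate either level is.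

For this pair the rule is off by 2.1 kcal/mol, a miss outside the 1.6 kcal/mol that covers eight pairs in ten; and the 4-chlorophenyl member keeps the lower reaction energy from B3LYP-D3(BJ)/def2-SVP to ωB97M-V/def2-TZVP.

How often such an estimate holds was counted on some computed cases of the class; for further cases it may hold less often.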